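What sits on the reacting atoms? The four-carbon partner is `COC/[CH:3]=[CH:2]/[CH:5]=[CH2:8]`. Its end C3 bears the methoxymethyl group, its other end C8 is a bare methylene end, and C2 and C5 lie between them. The other partner is `CC(=O)OC[CH:6]=[O:7]`, where the aldehyde carbon C6 carries the acetoxymethyl group and O7 is the carbonyl oxygen.

What must happen to these atoms? Two new bonds must form and close a six-membered ring, but the drawings leave open which ends meet. One choice joins C8 to C6 and C3 to O7, the meta pairing: `COC/[CH:3]=[CH:2]/[CH:5]=[CH2:8].CC(=O)OC[CH:6]=[O:7]>>COC[C@@H:3]1[CH:2]=[CH:5][CH2:8][C@@H:6](COC(C)=O)[O:7]1`. The other joins C3 to C6 and C8 to O7, the ortho pairing: `COC/[CH:3]=[CH:2]/[CH:5]=[CH2:8].CC(=O)OC[CH:6]=[O:7]>>COC[C@@H:3]1[CH:2]=[CH:5][CH2:8][O:7][C@@H:6]1COC(C)=O`. In both, C2-C5 rises to a double bond, while C2-C3, C5-C8 and C6-O7 each drop to a single bond. Each pairing also comes as an exo and an endo path with the same bonds, which makes four names: exo meta, endo ortho, endo meta and exo ortho. Their products, in that order, are `COC[C@@H]1C=CC[C@@H](COC(C)=O)O1`, `COC[C@@H]1C=CCO[C@@H]1COC(C)=O`, `COC[C@H]1C=CC[C@@H](COC(C)=O)O1` and `COC[C@@H]1C=CCO[C@H]1COC(C)=O`.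

What should one expect from the drawings alone? The forecaster reasoned that the methoxymethyl group would raise the electron density at the remote end C8 more than at C3 itself. The forecaster judged that C6 would be the electron-poor end of the aldehyde and that O7 would be the richer end. The forecaster argued that the natural electronic pairing would therefore be the meta one. The forecaster thought that the ortho pairing would worsen that match and would bring the two substituent groups onto adjacent ring carbons. The forecaster expected that both meta paths would lie below both ortho paths. The forecaster expected that contact between the ester group and the diene would place the endo meta path below the exo meta path. The forecaster reasoned that the endo form of the ortho pairing would push the acetoxymethyl group toward the methoxymethyl group and would place the endo ortho path above the exo ortho path.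

Unless something else is named, barriers are counted from the separated molecules and given in electronic energy, in the gas phase, at ωB97M-V/def2-TZVP//B3LYP-D3(BJ)/def2-SVP. As for the sequence of the four paths, the blind forecast that the barriers would rise in the order the endo meta path, the exo meta path, the exo ortho path and the endo ortho path does not hold: in rising order of the barrier in electronic energy above the separated molecules at ωB97M-V/def2-TZVP//B3LYP-D3(BJ)/def2-SVP in the gas phase: the endo meta path, 19.1 kcal/mol; the exo meta path, 21.6 kcal/mol; the endo ortho path, 22.9 kcal/mol; the exo ortho path, 25.9 kcal/mol.

How far apart do the reacting atoms still stand at the saddle points? At each transition state they form a ring of six atoms. The calculation finds C8-C6 at 2.04 Å and C3-O7 at 2.06 Å at the transition state of the exo meta path. Next stands C3-C6 at 2.04 Å and C8-O7 at 2.01 Å at the transition state of the endo ortho path. The third structure has C8-C6 at 2.01 Å and C3-O7 at 2.12 Å at the transition state of the endo meta path. The fourth has C3-C6 at 2.09 Å and C8-O7 at 2.00 Å at the transition state of the exo ortho path.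

Distances need a second measure beside them, and here it is this: by bond order is meant the Wiberg bond order in the IAO basis, at B3LYP-D3(BJ)/def2-SVP. C8-C6 stands at 49% of its change in bond order at the transition state of the exo meta path, and C3-O7 stands at 34% of its change in bond order. C3-C6 stands at 48% of its change in bond order at the transition state of the endo ortho path, and C8-O7 stands at 38% of its change in bond order. C8-C6 stands at 49% of its change in bond order at the transition state of the endo meta path, and C3-O7 stands at 31% of its change in bond order. At the transition state of the endo meta path, C8-C6 is further along than C3-O7. C3-C6 stands at 45% of its change in bond order at the transition state of the exo ortho path, and C8-O7 stands at 38% of its change in bond order.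

Where along the path do these saddle points stand? The transition state is central in all four paths.

What separates the two meta paths? The endo meta path is favoured over the exo meta path, of the paths computed, and the barrier in electronic energy above the separated molecules at ωB97M-V/def2-TZVP//B3LYP-D3(BJ)/def2-SVP in the gas phase of the endo meta path lies 2.5 kcal/mol below that of the exo meta path. Across the pairings, the barrier in electronic energy above the separated molecules at ωB97M-V/def2-TZVP//B3LYP-D3(BJ)/def2-SVP in the gas phase of the endo meta path lies 3.8 kcal/mol below that of the endo ortho path. Then there is the spread: a range of 6.8 kcal/mol between the lowest and the highest value of the barrier in electronic energy above the separated molecules at ωB97M-V/def2-TZVP//B3LYP-D3(BJ)/def2-SVP in the gas phase in the series.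

How do the two sides of each reaction compare? In rising order of the reaction energy in electronic energy between the separate, relaxed molecules of the two sides at ωB97M-V/def2-TZVP//B3LYP-D3(BJ)/def2-SVP in the gas phase: the endo meta path, -29.2 kcal/mol, and the exo ortho path, -29.1 kcal/mol, and the exo meta path, -29.0 kcal/mol, about the same; the endo ortho path, -26.8 kcal/mol.

One more set of barriers remains. The calculation has a barrier of 13.7 kcal/mol in electronic energy above the separated molecules at B3LYP-D3(BJ)/def2-SVP in the gas phase on the exo meta path, and then a barrier of 16.4 kcal/mol in electronic energy above the separated molecules at B3LYP-D3(BJ)/def2-SVP in the gas phase on the endo ortho path. Beside these stand a barrier of 12.3 kcal/mol in electronic energy above the separated molecules at B3LYP-D3(BJ)/def2-SVP in the gas phase on the endo meta path and a barrier of 19.6 kcal/mol in electronic energy above the separated molecules at B3LYP-D3(BJ)/def2-SVP in the gas phase on the exo ortho path.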